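In `COc1ccccc1[C-:6]([CH:3]=[CH2:2])[N+:9](C)=[CH2:8]>>COc1ccccc1[C:6]1=[CH:3][CH2:2][CH2:8][N:9]1C`, the bonds to be made or altered are C8-C2, C6-C3, N9-C8 and C3-C2. As drawn, from left to right, this step is a 1,5-electrocyclisation of a C-vinyl azomethine ylide. The reactant is an open chain of five atoms, C2, C3, C6, N9 and C8, with a double bond at each end. C2 is a methylene end, double-bonded to C3, which bears one hydrogen. C8 is the other methylene end, double-bonded to N9. N9 also carries a methyl group and, as drawn, the formal positive charge. C6 stands in the middle of the chain, bonded to C3 and to N9, and it carries the formal negative charge. Its third substituent is a benzene ring with a methoxy group on the ring carbon ortho to C6. C8-C2 is the new bond, and it joins the two ends of the chain. C6-C3 rises to a double bond. N9-C8 drops to a single bond, and C3-C2 drops to a single bond. No atom leaves the molecule and no hydrogen changes its place, so reactant and product are isomers. The product `COc1ccccc1[C:6]1=[CH:3][CH2:2][CH2:8][N:9]1C` holds a new five-membered ring of C6, C3, C2, C8 and N9, with its one double bond at C6-C3 and the formal charges gone; C6 keeps the methoxy-bearing benzene ring, and N9 keeps its methyl group. The geometries come from B3LYP-D3(BJ)/def2-SVP; the barriers, electronic energies in the gas phase, count from the reactant at its lowest located minimum. From B3LYP/def2-SVP to B3LYP-D3(BJ)/def2-SVP this step's barrier goes from 11.7 kcal/mol to 12.0 kcal/mol: by +0.3 kcal/mol. Over 93 steps of the class, computed alike, that change has a median of -0.5 kcal/mol; its middle eight tenths run from -1.0 kcal/mol to +0.1 kcal/mol: this step lies over the upper end of that span. The class's median move, -0.5 kcal/mol, is small: what counts on a next step of this class computed alike is the allowance: the barrier at B3LYP/def2-SVP with the median added came within 0.6 kcal/mol of the barrier at B3LYP-D3(BJ)/def2-SVP in eight of ten or more of these steps. On this step itself 11.7 kcal/mol with the median added gives 11.2 kcal/mol, 0.8 kcal/mol from the 12.0 kcal/mol at B3LYP-D3(BJ)/def2-SVP: outside that allowance; taken as it is, the barrier at B3LYP/def2-SVP misses that at B3LYP-D3(BJ)/def2-SVP by 0.3 kcal/mol; this step is itself among the 93 steps counted.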